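`Br[C:1]#[N+:8][O-:9].O=C1CCC[CH:6]=[C:4]1F`

Bromine is the one substituent on C1 of `Br[C:1]#[N+:8][O-:9]`. C1 is joined by a triple bond to N8, which carries a formal positive charge and is bonded in turn to O9, which carries a formal negative charge. The reacting atoms of this molecule are thus a chain of three, with bromine on its carbon end and oxygen at its other end. The other reactant, `O=C1CCC[CH:6]=[C:4]1F`, is a six-membered ring ketone with one double bond in the ring, between C4 and C6. C4 carries a fluorine atom and is bonded directly to the carbonyl carbon. C6 carries a hydrogen atom and is bonded to a chain of three methylene groups, which runs round the ring to the carbonyl carbon. The whole change is `Br[C:1]#[N+:8][O-:9].O=C1CCC[CH:6]=[C:4]1F>>O=C1CCC[C@H:6]2[O:9][N:8]=[C:1](Br)[C@@:4]12F`. Two bonds form in it: C1-C4 forms between the bromine-bearing carbon and the fluorine-bearing ring carbon, and O9-C6 forms between the oxygen and the ring carbon that bears hydrogen. In the same step C1-N8 drops to a double bond and C4-C6 drops to a single bond. At the transition state, C1, N8, O9, C6 and C4 make up a ring of five reacting atoms. The product, `O=C1CCC[C@H:6]2[O:9][N:8]=[C:1](Br)[C@@:4]12F`, has two rings that share the bond between C4 and C6. One is a five-membered ring holding the oxygen and the nitrogen side by side. The other is the six-membered ketone ring, with its carbonyl group still beside C4. Bromine remains on C1, and fluorine remains on C4, now a ring-fusion carbon bonded to fluorine and to three ring carbons. C6 keeps its hydrogen and now also carries O9.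

51 reactions that we have computed ourselves make up a card of this reaction's class: each, as drawn, a 1,3-dipolar cycloaddition of a nitrile oxide to an alkene, each with a path that joins its two ends; all of them pair a nitrile oxide with a cyclic enone, and vary in the group on the nitrile oxide's carbon and in the group on the double-bond carbon beside the carbonyl carbon of the cyclohexenone. At ωB97M-V/def2-TZVP//B3LYP-D3(BJ)/def2-SVP in the gas phase, all energies are electronic; a barrier counts from the separated molecules. From 8.6 kcal/mol to 14.5 kcal/mol run the middle eight tenths of the card's barriers; the median of all is 12.2 kcal/mol. With each member left out in turn, the median of the others misses its barrier by 2.0 kcal/mol on the mean and comes within two kcal/mol for 57% of them. Left out in its turn, this reaction is given 12.2 kcal/mol. The calculation gives a barrier of 9.8 kcal/mol. Among the card's barriers this one lies inside the span that holds eight of ten. The estimate is 2.4 kcal/mol too high; this miss is about as large as the card's mean error, 2.0 kcal/mol. At the saddle point, for C1-C4 the card's middle eight tenths run from 2.12 Å to 2.28 Å, the card's estimate is 2.21 Å, the calculated length 2.26 Å; for O9-C6 the card's middle eight tenths run from 2.20 Å to 2.56 Å, the card's estimate is 2.33 Å, the calculated length 2.25 Å. By how far its bonds have changed, this is an early transition state.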